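At the reactant end of the path there are two molecules, the nitrile sulfide `c1ccc([C:4]#[N+:8][S-:5])cc1` and the alkyne `Br[C:2]#[CH:1]`. The whole step, as drawn, is `c1ccc([C:4]#[N+:8][S-:5])cc1.Br[C:2]#[CH:1]>>Br[c:2]1[s:5][n:8][c:4](-c2ccccc2)[cH:1]1`. The step drawn here, read from left to right, is a 1,3-dipolar cycloaddition of a nitrile sulfide to an alkyne.

In the nitrile sulfide, C4 carries the phenyl ring and is drawn with a triple bond to N8; N8 holds a formal positive charge and is joined to S5, which holds a formal negative charge. In the alkyne, C1 carries the hydrogen atom, C2 carries the bromine atom, and a triple bond joins the two. The drawing of the product has a five-membered ring that carries a phenyl ring and a bromine atom.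

Two bonds form. C4-C1 is a new bond between the carbon with the phenyl ring and the carbon with the hydrogen atom. S5-C2 is a new bond between sulfur and the carbon with the bromine atom. Walking round the ring one meets S5, N8, C4, C1 and C2. C4-N8 and C1-C2 are drawn triple in the reactants and stand inside the ring in the product. The formal charges on N8 and S5 are gone there.

Energies and bond orders enter from here on. The level is B3LYP-D3(BJ)/def2-SVP in the gas phase, the energies are given in electronic energy and a barrier is counted from the complex of the two partners, unless something else is named. Bond orders are Wiberg bond orders in the IAO basis and charges are IAO charges.

Where does the transition state lie on the stretch in which the bonds change? 22% of the stretch of the path in which the bonds change lies before the transition state.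

And how far have the bond changes come there? Judged by how far the bond changes have come at the transition state, 18% on average (under 40% early, over 60% late), the transition state is early; the per cent of the stretch says where it lies on the way, which is another measure.

How high is the transition state? In the calculation the climb comes out as a 13.3 kcal/mol barrier above the complex of the two partners, in electronic energy at B3LYP-D3(BJ)/def2-SVP in the gas phase. Beside it stands a 16.0 kcal/mol barrier above the complex of the two partners, in electronic energy at ωB97M-V/def2-TZVP//B3LYP-D3(BJ)/def2-SVP in the gas phase. The path has a single stage.

C4 and C1 are one pair of atoms to look at, S5 and C2 the other. Once 25% of the stretch of the path in which the bonds change lies behind, the electronic energy at B3LYP-D3(BJ)/def2-SVP in the gas phase has come to 13.2 kcal/mol above the complex of the two partners; C4-C1 measures 2.28 Å (bond order 0.26), S5-C2 measures 2.72 Å (0.24).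

The same two pairs of atoms are the ones to look at again. Once 98% of that stretch lies behind, the energy has come to -65.0 kcal/mol; C4-C1 measures 1.49 Å (bond order 1.17), S5-C2 measures 1.90 Å (1.07). The point at 98% of that stretch is not the path's end: its energy stands 13.7 kcal/mol above the minimum at the product end of the path. The calculation gives a reaction energy that comes to -78.7 kcal/mol between the minima at the two ends of the path, in electronic energy at B3LYP-D3(BJ)/def2-SVP in the gas phase.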